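Which bonds are new and which are gone on the product side of this step, and between which atoms? The reactant `CS[C:4](=[S:8])[O:3][CH2:2][CH2:5]C=O` has a formyl group on C5, the carbon that holds H5, and a thiocarbonyl group, S8 on C4, attached through O3 to the methylene carbon C2. The product side is `CS[C:4]([SH:8])=[O:3]` and `O=C[CH:5]=[CH2:2]`. As drawn, from left to right, this step is a Chugaev elimination.

The H5-S8 bond forms and the H5-C5 bond breaks. The C2-O3 bond also breaks. C5-C2 rises to a double bond, O3-C4 rises to a double bond, and C4-S8 drops to a single bond. The molecule holding C4 is a carbonyl compound with two sulfur groups, one methylthio and one thiol. The molecule holding C5 is propenal, its formyl group attached to the new double bond. The transition state has a ring of six atoms, H5, S8, C4, O3, C2 and C5, and the formyl group's carbonyl is s-cis to the forming C5-C2 double bond.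

A reaction energy here is the product side's energy less the reactant side's, taken between the separate, relaxed molecules of the two sides; the class is one in which one molecule becomes two; the geometries, the harmonic frequencies and the energies all come from one level, B3LYP-D3(BJ)/def2-SVP in the gas phase. This step's reaction energy: 12.6 kcal/mol in electronic energy, 7.5 kcal/mol with zero-point energy; the correction is -5.1 kcal/mol. Zero-point energy is what vibrations hold even at absolute zero; one molecule ends as two, so some vibrations have turned into free motion, and the product side holds less zero-point energy. Over 8,144 computed steps of every class in which one molecule becomes two (up to 24 non-hydrogen atoms), -3.8 kcal/mol is the median correction, and from -5.0 kcal/mol to -2.4 kcal/mol lie four in five; for a step whose class is not counted, that gives: electronic reaction energy less 3.8 kcal/mol, margin 1.4 kcal/mol. In this class by itself 152 steps are counted: a median correction of -5.0 kcal/mol, with four in five from -5.5 kcal/mol to -4.5 kcal/mol; this step lies inside that range. With the class known, take 5.0 kcal/mol off a further step's electronic reaction energy to get the one with zero-point energy, with a margin of 0.5 kcal/mol, that range's farthest reach from its median; the margins told here describe the correction's spread, not the reaction energy's accuracy. Here the rule by the count of molecules yields 8.8 kcal/mol and the calculation 7.5 kcal/mol: a gap of 1.3 kcal/mol, inside that rule's margin of 1.4 kcal/mol. The class's rule, worked likewise: 12.6 kcal/mol less 5.0 kcal/mol gives 7.6 kcal/mol, 0.1 kcal/mol from the computed 7.5 kcal/mol, inside the class's margin of 0.5 kcal/mol; the nearer estimate is the class's.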